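I start with the drawing of `[H]/[N:2]=[C:6](\[O:9][CH3:3])[NH:5]C=O`. C6 is the hub. It carries the imine nitrogen N2 by a double bond, the methoxy oxygen O9, and the amide nitrogen N5. N5 holds H5 and a formyl group. O9 holds the methyl carbon C3, and H3 is one of the hydrogens on C3.

Now the products: `[CH2:3]=[O:9]`, `[NH:2]=[C:6]=[N:5]C=O` and `[H][H]`. I go through what has to happen, bond by bond. H3-H5 forms, and that is the only new bond. C3-H3 breaks. N5-H5 breaks. O9-C6 breaks, which frees the methoxy fragment from the hub. C3-O9 rises to a double bond, and that gives the formaldehyde. C6-N5 rises to a double bond, so C6 ends up doubly bonded to both nitrogens in the drawn product.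

I trace the loop of reacting atoms: H3, C3, O9, C6, N5, H5, and back to H3. That is a six-membered ring of reacting atoms at the saddle point. N2 stands outside that ring, attached to C6.

I commit to the picture: one molecule comes apart into three pieces in one step. Next I need a convention for the energies. Here the level is B3LYP-D3(BJ)/def2-SVP in the gas phase and the energies are given in electronic energy, unless something else is named; a barrier is counted from the minimum at the reactant end of the path. The saddle point and the minima on both sides were optimised there, and every other level is a single point on those structures.

My questions are these. What does leaving out the dispersion correction do to this barrier? What does the other functional with the triple-zeta basis do to it? How high is the barrier at each level?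

I take the shifts one by one. For the uncorrected level, going from B3LYP-D3(BJ)/def2-SVP to B3LYP/def2-SVP//B3LYP-D3(BJ)/def2-SVP, in electronic energy in the gas phase, moves the barrier, counted from the minimum at the reactant end of the path, by 0.8 kcal/mol, which counts as about the same. For the remaining level, going from B3LYP-D3(BJ)/def2-SVP to ωB97M-V/def2-TZVP//B3LYP-D3(BJ)/def2-SVP, in electronic energy in the gas phase, raises the barrier, counted from the minimum at the reactant end of the path, by 7.9 kcal/mol.

Now the barriers themselves, in that order of levels. The geometry's own level yields an 81.0 kcal/mol barrier in electronic energy above the minimum at the reactant end of the path at B3LYP-D3(BJ)/def2-SVP in the gas phase. The calculation then finds an 81.8 kcal/mol barrier in electronic energy above the minimum at the reactant end of the path at B3LYP/def2-SVP//B3LYP-D3(BJ)/def2-SVP in the gas phase. The third entry is an 88.9 kcal/mol barrier in electronic energy above the minimum at the reactant end of the path at ωB97M-V/def2-TZVP//B3LYP-D3(BJ)/def2-SVP in the gas phase.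

The reaction energies get their own pass. I note a reaction energy of 50.5 kcal/mol in electronic energy between the minima at the two ends of the path at B3LYP-D3(BJ)/def2-SVP in the gas phase. Next comes a reaction energy of 48.0 kcal/mol in electronic energy between the minima at the two ends of the path at B3LYP/def2-SVP//B3LYP-D3(BJ)/def2-SVP in the gas phase. The closing value is a reaction energy of 53.5 kcal/mol in electronic energy between the minima at the two ends of the path at ωB97M-V/def2-TZVP//B3LYP-D3(BJ)/def2-SVP in the gas phase.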